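`O=[S:5]1(=O)[CH2:6][CH:7]=[CH:1][C@H:3]1F>>O=[S:5]=O.F/[CH:3]=[CH:1]\[CH:7]=[CH2:6]`

`O=[S:5]1(=O)[CH2:6][CH:7]=[CH:1][C@@H:3]1c1ccc(C(F)(F)F)cc1>>O=[S:5]=O.FC(F)(F)c1ccc(/[CH:3]=[CH:1]\[CH:7]=[CH2:6])cc1`

Read from left to right, both reactions drawn here are of one class: each is a cheletropic loss of sulfur dioxide from a 3-sulfolene to a diene.

One group on C3 is all that differs between the two drawings: the fluoro member has a fluorine atom there, and the 4-(trifluoromethyl)phenyl member has a benzene ring bonded to C3 through one ring carbon, with a trifluoromethyl group on the ring carbon opposite that link. Each reactant is a five-membered ring of S5, C6, C7, C1 and C3. S5 carries two oxygen atoms, as in any sulfone. C6 is a methylene carbon, C7 and C1 share the ring's double bond, and C3 holds one hydrogen, the varied group and its bond to S5.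

In both reactions the bonds C6-S5 and C3-S5 break, and no bond between two separate atoms forms as drawn. C6-C7 rises to a double bond, C1-C3 rises to a double bond, and C7-C1 drops to a single bond. The varied group stands directly on C3, an atom that loses its bond to S5 and gains a double bond to C1.

The products are sulfur dioxide, made up of S5 and its two oxygen atoms, and an open-chain diene. C6 is the methylene end of that diene, and C3 is the end that bears the fluorine atom or the aryl group, drawn cis to C7 across C1-C3.

All barriers here come from one level, B3LYP-D3(BJ)/def2-SVP, in the gas phase; two barriers that lie 1.0 kcal/mol or less apart count as too close to call; both members' barriers are counted from the reactant at its lowest located minimum; both kinds of energy are asked on one set of geometries, optimised at B3LYP-D3(BJ)/def2-SVP, with the harmonic frequencies from there; to get the zero-point-corrected energy, the harmonic vibrations' zero-point energy is added to the electronic energy.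

In electronic energy the barrier is 17.5 kcal/mol for the fluoro member and 19.4 kcal/mol for the 4-(trifluoromethyl)phenyl member; the fluoro member's is the lower by 1.9 kcal/mol.

In the zero-point-corrected energy the calculation gives 15.7 kcal/mol for the fluoro member and 17.6 kcal/mol for the 4-(trifluoromethyl)phenyl member; the gap is 1.9 kcal/mol, and the lower barrier is the fluoro member's.

From electronic energy to the zero-point-corrected energy the fluoro member's barrier moves by -1.8 kcal/mol and the 4-(trifluoromethyl)phenyl member's by -1.8 kcal/mol; the gap, the 4-(trifluoromethyl)phenyl member's barrier less the fluoro member's, stays at +1.9 kcal/mol: no move, to the tenth.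

For the 397 pairs counted in this class, which 293 reactions make up, 1.9 kcal/mol is the median size of a barrier's move and 0.2 kcal/mol that of a gap's; eight of ten gaps move by 0.3 kcal/mol or less; the order that is called in electronic energy, in 225 pairs, stands in the zero-point-corrected energy in 211, is turned round in none and is too close to call in 14; the count holds this pair too.

With a further pair of the class in view, take the gap in electronic energy as the estimate of the gap in the zero-point-corrected energy, usually to within 0.3 kcal/mol; a barrier by itself moves by 1.9 kcal/mol in the median, at least twice as far as a gap (0.2 kcal/mol); these numbers are on the change of the kind of energy alone, not on how true the harmonic treatment is.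

The gap of this pair moves by 0.0 kcal/mol, which lies within the 0.3 kcal/mol of eight in ten; the fluoro member has the lower barrier in electronic energy and in the zero-point-corrected energy alike: the order holds.

How often such an estimate holds was counted on some computed cases of the class; for further cases it may hold less often.

Outside that comparison, on the same geometries, the more reliable ωB97M-V/def2-TZVP gives electronic barriers of 31.9 kcal/mol for the fluoro member and 34.7 kcal/mol for the 4-(trifluoromethyl)phenyl member.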